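How high is the barrier of this step, and from where should I count it?

Let us start with the drawing, before any energy: `c1coc([C:7]([O:9][CH2:2][CH:5]=[CH2:3])=[S:4])c1>>c1coc([C:7](=[O:9])[S:4][CH2:3][CH:5]=[CH2:2])c1`. C7 carries a furan ring, and it also holds S4 by a double bond and O9 by a single bond. O9 carries an allyl chain: C2 is the methylene end bound to O9, C5 is the middle carbon, and C3 is the far end, joined to C5 by a double bond. Across the step, S4-C3 forms and O9-C2 breaks. C7-O9 rises to a double bond and S4-C7 drops to a single bond. At the other end of the chain, C2-C5 rises to a double bond and C5-C3 drops to a single bond.

As drawn, from left to right, this step is a concerted [3,3] rearrangement of an O-allylic thiono compound to the S-allylic thiolo compound.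

What would one expect from these structures alone? The forecaster reasoned that soft, polarizable sulfur would lower the barrier against an all-oxygen analog. It expected the barrier to sit below that of a plain allyl vinyl ether rearrangement, because the change from thione to thioester would gain carbonyl stabilization along the way. The forecaster reasoned that the new carbon-oxygen double bond would be much stronger than the lost carbon-sulfur double bond, and that the new carbon-sulfur single bond would be only modestly weaker than the lost carbon-oxygen single bond. It expected the step to release energy, with conjugation of the new carbonyl and the furan ring adding a little.

Any number needs a convention first. Barriers are counted from the reactant at its lowest located minimum; unless something else is named they are given in electronic energy, in the gas phase, at ωB97M-V/def2-TZVP//B3LYP-D3(BJ)/def2-SVP. On that count, the calculation finds a 32.8 kcal/mol barrier in electronic energy above the reactant at its lowest located minimum at ωB97M-V/def2-TZVP//B3LYP-D3(BJ)/def2-SVP in the gas phase. The blind forecast of 22.0 kcal/mol for the barrier in electronic energy above the reactant at its lowest located minimum at ωB97M-V/def2-TZVP//B3LYP-D3(BJ)/def2-SVP in the gas phase came out 10.8 kcal/mol too low.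

Now to your question about the start. The minimum at the reactant end of the path is a starting point of its own. Counted from there, the same saddle point carries a 23.9 kcal/mol barrier in electronic energy above the minimum at the reactant end of the path at ωB97M-V/def2-TZVP//B3LYP-D3(BJ)/def2-SVP in the gas phase.

Next, keep the geometries and change the level of theory. On the geometries optimised at B3LYP-D3(BJ)/def2-SVP, the saddle point's and those of the minima on both sides, the barrier in electronic energy above the reactant at its lowest located minimum in the gas phase comes to 29.1 kcal/mol at B3LYP-D3(BJ)/def2-SVP, 30.2 kcal/mol at B3LYP/6-31G(d), 32.7 kcal/mol at M06-2X/6-311+G(d,p), 33.7 kcal/mol at M06-2X/def2-TZVP and 32.8 kcal/mol at ωB97M-V/def2-TZVP. The reference for a shift is the level of the geometry itself. In electronic energy in the gas phase, the change from B3LYP-D3(BJ)/def2-SVP to B3LYP/6-31G(d)//B3LYP-D3(BJ)/def2-SVP raises the barrier, counted from the reactant at its lowest located minimum, by 1.1 kcal/mol. Two further shifts use that same reference: in electronic energy in the gas phase, the change from B3LYP-D3(BJ)/def2-SVP to M06-2X/6-311+G(d,p)//B3LYP-D3(BJ)/def2-SVP raises the barrier, counted from the reactant at its lowest located minimum, by 3.6 kcal/mol, and in electronic energy in the gas phase, the change from B3LYP-D3(BJ)/def2-SVP to M06-2X/def2-TZVP//B3LYP-D3(BJ)/def2-SVP raises the barrier, counted from the reactant at its lowest located minimum, by 4.6 kcal/mol.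

The medium can be varied too. Going from the gas phase to a conductor-like polarizable continuum model of acetonitrile at B3LYP-D3(BJ)/def2-SVP, in electronic energy, lowers the barrier, counted from the reactant at its lowest located minimum, by 2.5 kcal/mol, and going from the gas phase to the SMD (solvation model based on density) continuum model of acetonitrile at B3LYP-D3(BJ)/def2-SVP, in electronic energy, lowers the barrier, counted from the reactant at its lowest located minimum, by 2.3 kcal/mol. The other solvent gives a second pair: going from the gas phase to a conductor-like polarizable continuum model of toluene at B3LYP-D3(BJ)/def2-SVP, in electronic energy, lowers the barrier, counted from the reactant at its lowest located minimum, by 1.3 kcal/mol, and going from the gas phase to the SMD (solvation model based on density) continuum model of toluene at B3LYP-D3(BJ)/def2-SVP, in electronic energy, lowers the barrier, counted from the reactant at its lowest located minimum, by 1.1 kcal/mol.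

The last question is where the step leads. The path ends on a reaction energy in electronic energy between the minima at the two ends of the path at ωB97M-V/def2-TZVP//B3LYP-D3(BJ)/def2-SVP in the gas phase that comes to -13.5 kcal/mol. It also has a reaction energy in electronic energy between the minima at the two ends of the path at B3LYP-D3(BJ)/def2-SVP in the gas phase that comes to -10.7 kcal/mol. The two sides have a reaction energy in electronic energy between the separate, relaxed molecules of the two sides at ωB97M-V/def2-TZVP//B3LYP-D3(BJ)/def2-SVP in the gas phase that comes to -11.8 kcal/mol. The blind forecast of -15.0 kcal/mol for the reaction energy in electronic energy between the separate, relaxed molecules of the two sides at ωB97M-V/def2-TZVP//B3LYP-D3(BJ)/def2-SVP in the gas phase came out 3.2 kcal/mol too low.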